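What did the forecaster have before it, and what was kept from it? It had the two drawn molecules, `[CH:7]#[N+:4][CH2-:1]` and `C/[CH:9]=[CH:5]/SC`, the product `CS[C@H:5]1[CH:7]=[N:4][CH2:1][C@@H:9]1C`, and the list of the bonds that change. It had no energy, no length and no bond order from any calculation. To settle the names: partner A is `[CH:7]#[N+:4][CH2-:1]`, which bears C1, N4 and C7, and partner B is `C/[CH:9]=[CH:5]/SC`, which bears C5 and C9. The drawn structures say this much to anyone. C7-C5 forms and C1-C9 forms, so a ring closes. The product is a five-membered ring with one nitrogen atom in it. The methylthio group stands on C5 and a methyl group on C9.

From there the forecaster reasoned toward a barrier. It thought that partner A is a very reactive and nucleophilic species whose filled orbital would do the main work. The forecaster judged partner B to be only mildly polarised by its sulfur group. The barrier should therefore be small in its view, though the forecaster expected the methyl group on C9 to push it up somewhat. It reasoned that the meeting of two electron-rich molecules would add a further penalty.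

On the geometry, the forecaster argued that C1 is the nucleophilic end of partner A, which is probably mistaken, as in a nitrile ylide that end is usually the nitrile carbon, here C7. On the forecaster's premise, the contact of C1 with C9 should be the tighter of the two. It thought that C7 must bend away from its linear arrangement, and it expected the contact of C7 with C5 to stay wider for that reason. The forecaster reasoned that making two new single bonds would release much energy. On that ground it expected a transition state that comes early, with both contacts still long.

What has to be known to test this? The geometry of the saddle point comes before any energy. Is it a proper saddle point at all? The optimised structure has a single imaginary frequency of 441i cm-1. How wide is the gap at the sulfur-bearing carbon? The calculation places C7-C5 at 2.40 Å at the transition state, and the forecast of 2.45 Å for C7-C5 is 0.05 Å longer than the calculated value and counts as a hit. And the gap at the methyl-bearing carbon? There the same structure shows C1-C9 at 2.44 Å. The forecast of 2.25 Å for C1-C9 is 0.19 Å shorter than the calculated value.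

Lengths alone do not say how much bonding there is. For that a definition is needed: bond orders are Wiberg bond orders in the IAO basis and charges are IAO charges, at B3LYP-D3(BJ)/def2-SVP. How do the two contacts stand against each other by this yardstick? At the saddle point the bond order of C7-C5 at the transition state, 0.25, and that of C1-C9, 0.26, are about the same. How much of the journey to the product is that? By the computed bond orders, the two forming bonds have made 25% of their change in bond order on average at the transition state. On the position of the saddle point along the path, the blind forecast that the transition state would be early holds: this is an early transition state.

Now the height, which needs a convention before any value can mean something: unless something else is named, an energy here is an electronic energy at ωB97M-V/def2-TZVP on geometries from B3LYP-D3(BJ)/def2-SVP in the gas phase, and a barrier is counted from the separated molecules. What does it cost to bring each molecule into its shape at the saddle point, and what does their contact pay back? In the computed decomposition, the 12.8 kcal/mol of electronic energy to distort partner A, the 7.0 kcal/mol of electronic energy to distort partner B and the electronic interaction energy of -11.1 kcal/mol between them add up to the barrier of 8.7 kcal/mol in electronic energy above the separated molecules at B3LYP-D3(BJ)/def2-SVP in the gas phase. Does the choice of medium touch this number? In the model, going from the gas phase to the SMD (solvation model based on density) continuum model of acetonitrile at B3LYP-D3(BJ)/def2-SVP, in electronic energy, raises the barrier, counted from the separated molecules, by 1.7 kcal/mol. What remains is the height at the reference method, where the climb comes out as an 11.4 kcal/mol barrier in electronic energy above the separated molecules at ωB97M-V/def2-TZVP//B3LYP-D3(BJ)/def2-SVP in the gas phase. Against that value, the blind forecast of 7.0 kcal/mol for the barrier in electronic energy above the separated molecules at ωB97M-V/def2-TZVP//B3LYP-D3(BJ)/def2-SVP in the gas phase lies 4.4 kcal/mol under the calculated value.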